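The question is which bonds change in this step, how high its barrier stands, and what that says for a next step of the same class. On the left of `COC[N+:1]([B-:5](F)(F)[CH2:4][CH:6]=[CH2:9])=[CH2:3]>>COC[N:1]([B:5](F)F)[CH2:3][CH2:9][CH:6]=[CH2:4]`, N1 carries a methoxymethyl group and the formal positive charge, and it is joined by a double bond to the methylene end C3. Its neighbour B5 bears the formal negative charge, two fluorine atoms and the allyl chain, in which C4 is the methylene on boron and C6 is joined by a double bond to the terminal methylene C9. The step drawn here, read from left to right, is a transfer of the allyl group from boron to the imine carbon within the adduct of an allylborane with an imine, over a ring of six, giving an aminoborane. The new bond is C9-C3, between the terminal carbon of the allyl chain and the imine carbon. C4-B5 breaks. C6-C4 rises to a double bond, C9-C6 drops to a single bond, and N1-C3 drops to a single bond. In the product `[CH2:4]=[CH:6][CH2:9][CH2:3][N:1](COC)[B:5](F)F` no atom bears a formal charge, and B5 has three neighbours: N1 and its two fluorine atoms. At the saddle point the ring of the reacting atoms is a boat. On geometries from B3LYP-D3(BJ)/def2-SVP throughout: electronic energies in the gas phase, with barriers from the reactant at its lowest located minimum. 11.2 kcal/mol at B3LYP-D3(BJ)/def2-SVP, 12.4 kcal/mol at B3LYP-D3(BJ)/def2-TZVP: this step's barrier moves by +1.2 kcal/mol between the two. In its class the 192 steps computed alike have a median move of +1.4 kcal/mol; the middle eight tenths reach from +1.0 kcal/mol to +1.9 kcal/mol: this step lies inside that span. The barrier at B3LYP-D3(BJ)/def2-TZVP of a next step computed alike is estimated by its barrier at B3LYP-D3(BJ)/def2-SVP with the class's median added, give or take 0.5 kcal/mol: the sum lay that near in eight of ten or more of the steps counted. Before anything is added, this step's two barriers stand 1.2 kcal/mol apart; the sum comes to 12.6 kcal/mol with the median, 0.2 kcal/mol away: within the allowance. This step is itself among the 192 steps counted.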